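Notes to self on this step: `c1ccc([N-:6][N+:1]#[CH:9])cc1.O=[N+]([O-])[CH:8]=[CH2:7]>>O=[N+]([O-])[C@H:8]1[N:6](c2ccccc2)[N:1]=[CH:9][CH2:7]1`.

On first seeing the two structures, the forecaster thought that C9 would be the nucleophilic end of its molecule, with the anionic nitrogen N6 pushing density toward it.

Reading the drawing: N6 carries the phenyl ring and is bonded to N1, and N1 is bonded to C9. C8 carries the nitro group, and C7 is the methylene end of the double bond to C8. Two bonds form, C9-C7 and N6-C8, and a ring of five atoms closes.

As drawn, from left to right, this step is a 1,3-dipolar cycloaddition of a nitrile imine to an alkene.

Partner A is `[CH:9]#[N+:1][N-:6]c1ccccc1`, which bears N1, N6 and C9, and partner B is `[CH2:7]=[CH:8][N+](=O)[O-]`, which bears C7 and C8.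

The forecaster reasoned that the empty orbital of partner B should be concentrated on the methylene carbon C7, with the nitro group pulling density from C8. It concluded that the main orbital interaction should run between C9 and C7, and that the N6-C8 pairing should be the weaker one. The forecaster expected both forming bonds to be still long at the saddle point, with N6-C8 noticeably longer than C9-C7. It reasoned that a highly reactive partner A and a strongly activated partner B should give a low barrier and an early transition state.

Now for the calculation, starting with the energies. Unless something else is named, an energy here is an electronic energy at ωB97M-V/def2-TZVP on geometries from B3LYP-D3(BJ)/def2-SVP in the gas phase and a barrier is counted from the separated molecules.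

Starting from the bound pair, the step faces a 5.1 kcal/mol barrier in electronic energy above the complex of the two partners at ωB97M-V/def2-TZVP//B3LYP-D3(BJ)/def2-SVP in the gas phase. From the other starting point, the same saddle point comes with a -0.5 kcal/mol barrier in electronic energy above the separated molecules at ωB97M-V/def2-TZVP//B3LYP-D3(BJ)/def2-SVP in the gas phase. The blind forecast of 7.0 kcal/mol for the barrier in electronic energy above the separated molecules at ωB97M-V/def2-TZVP//B3LYP-D3(BJ)/def2-SVP in the gas phase was 7.5 kcal/mol too high.

The minus sign means that the saddle point lies below the separated molecules, which first bind to a complex 5.6 kcal/mol below them.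

Over the whole step the calculation gives a reaction energy that comes to -71.5 kcal/mol in electronic energy between the separate, relaxed molecules of the two sides at ωB97M-V/def2-TZVP//B3LYP-D3(BJ)/def2-SVP in the gas phase.

Next, the geometry. The saddle point itself has a single imaginary frequency of 291i cm-1, and the path runs in one stage. The optimised structure has a C9-C7 distance of 2.28 Å at the transition state. The forecast of 2.18 Å for C9-C7 was 0.10 Å too short, which counts as a hit. For the other new bond, the same structure has an N6-C8 distance of 2.68 Å. The forecast of 2.60 Å for N6-C8 was 0.08 Å too short, which counts as a hit. For comparison, the finished ring has a C9-C7 distance of 1.51 Å at the product end of the path and an N6-C8 distance of 1.43 Å.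

What do the partners pay to get there? In the computed frontier orbitals, the gap from the HOMO of partner B to the LUMO of partner A at B3LYP-D3(BJ)/def2-SVP, 6.7 eV, is larger than the gap from the HOMO of partner A to the LUMO of partner B at B3LYP-D3(BJ)/def2-SVP, 3.2 eV. As for the cost of deforming them, the electronic distortion energy of partner B at B3LYP-D3(BJ)/def2-SVP in the gas phase, 2.8 kcal/mol, is smaller than that of partner A, 5.7 kcal/mol. The calculation also has an electronic interaction energy of -14.1 kcal/mol between the two distorted partners at the transition state at B3LYP-D3(BJ)/def2-SVP in the gas phase.

How far have the bonds come at the saddle point? Bond orders are Wiberg bond orders in the IAO basis and charges are IAO charges, at B3LYP-D3(BJ)/def2-SVP. The new bonds stand at a bond order of 0.27 for C9-C7 at the transition state and a bond order of 0.11 for N6-C8. Elsewhere in the frame the structure has a bond order of 2.13 for C9-N1, a bond order of 1.65 for C7-C8 and a bond order of 1.48 for N1-N6. On the charge side, partner A has given up 0.16 e of charge at the transition state, and partner B has taken up 0.16 e of charge at the transition state. In terms of progress, C9-C7 has made 23% of its change in bond order at the transition state, and N6-C8 has made 9% of its change in bond order. The two forming bonds have made 16% of their change in bond order on average. The blind forecast that the transition state would be early holds: the transition state is early.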